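`CC(C)[C:7](=[CH2:6])[CH2:1][O:8][S@:5](C)=O`

Let us start with the ring on the board. At the transition state five atoms form it, C6, C7, C1, O8 and S5, and we walk around it atom by atom. Here is the step as drawn: `CC(C)[C:7](=[CH2:6])[CH2:1][O:8][S@:5](C)=O>>CC(C)[C:7]([CH2:6][S@@:5](C)(=O)=[O:8])=[CH2:1]`.

On the left, C6 is a methylene end, joined by a double bond to C7, and C7 also carries an isopropyl group. A single bond leads from C7 to C1, a second methylene carbon, and C1 holds O8. O8 is joined to S5, and S5 carries a methyl group and a doubly bonded oxygen. Going from C6 around to S5 we count four drawn links, and the gap between S5 and C6 is the one open link of the ring. On the right, S5 is attached to C6, it holds two doubly bonded oxygens, one of them O8, and the double bond lies between C7 and C1. Reading the two sides against each other, C6-S5 forms and C1-O8 breaks. C7-C1 gains double-bond character, C6-C7 drops to a single bond, and O8-S5 rises to a double bond. As drawn, from left to right, this step is a [2,3] rearrangement of an allyl sulfinate to an allyl sulfone.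

What the drawing leaves open is the path itself, and we walk it from the reactant end, one question at a time. Where does the transition state lie? The transition state lies at 36% of the stretch of the path in which the bonds change.

That saddle point needs a height, and for heights we fix our terms. The level is B3LYP-D3(BJ)/def2-SVP in the gas phase and the energies are given in electronic energy, unless something else is named; a barrier is counted from the minimum at the reactant end of the path. How high is it? The calculation has a barrier of 34.9 kcal/mol in electronic energy above the minimum at the reactant end of the path at B3LYP-D3(BJ)/def2-SVP in the gas phase. Beside it stands a barrier of 36.6 kcal/mol in electronic energy above the minimum at the reactant end of the path at ωB97M-V/def2-TZVP//B3LYP-D3(BJ)/def2-SVP in the gas phase. As for its shape, the path runs in one stage.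

Next we turn to the bonds themselves, and for those we need a convention as well. Bond orders are Wiberg bond orders in the IAO basis and charges are IAO charges. How far have C6-S5 and C1-O8 come at the transition state? The two forming and breaking bonds have made 46% of their change in bond order at the transition state, on average: by that measure (under 40% early, over 60% late) it is central; where it lies on the way, in per cent of the stretch, is another measure. Which of the two has come further? At the transition state, C1-O8 is further along than C6-S5. And do they change together or one after the other? Along the path C1-O8 changes before C6-S5. At what point is each of them half changed? C1-O8 is half changed at 28% of the stretch of the path in which the bonds change, and C6-S5 is half changed at 57% of that stretch.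

Past the saddle point we keep our eyes on S5 and C6, and on C1 and O8. 51% into the stretch of the path in which the bonds change, the electronic energy at B3LYP-D3(BJ)/def2-SVP in the gas phase stands at 32.8 kcal/mol above the minimum at the reactant end of the path; C6-S5 is 2.45 Å long (bond order 0.33), C1-O8 is 2.30 Å long (0.18). The walk goes on, and the pair to watch is C6 and S5, with C1 and O8 beside them. 97% into that stretch the energy stands at 13.0 kcal/mol; C6-S5 is 1.97 Å long (bond order 0.67), C1-O8 is 2.69 Å long (0.02). The point at 97% of that stretch is not the path's end: its energy stands 9.3 kcal/mol above the minimum at the product end of the path. We end on a reaction energy in electronic energy between the minima at the two ends of the path at B3LYP-D3(BJ)/def2-SVP in the gas phase that comes to 3.7 kcal/mol. A basis as small as def2-SVP describes oxidised sulfur poorly. This step's reaction energy is better taken from ωB97M-V/def2-TZVP, which on the same geometries gives -10.6 kcal/mol. In electronic energy the step is therefore downhill, not uphill.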